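Which bonds change in `O=c1o[cH:2][cH:3][cH:6][cH:7]1.COB(OC)/[CH:8]=[CH:1]/C>>COB(OC)[C@@H:8]1[C@@H:2]2OC(=O)[C@@H:7]([CH:6]=[CH:3]2)[C@H:1]1C`, what sits at the reacting atoms, and what barrier does this step have?

The bonds to be made are C7-C1 and C2-C8. C1-C8, C7-C6 and C3-C2 each drop to a single bond, and C6-C3 rises to a double bond.

As drawn, from left to right, this step is a Diels-Alder reaction of a 2-pyrone with an alkene.

The pyrone is a six-membered cyclic ester of five carbon atoms and one oxygen atom. The ring oxygen links the carbonyl carbon to C2, and the carbonyl carbon also bonds to C7. Between these two ends runs the chain C2, C3, C6, C7, in which each carbon bears one hydrogen. C2 is the reacting end next to the ring oxygen, and C7 is the reacting end next to the carbonyl carbon.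

The alkene is drawn trans. C8 bears one hydrogen and a boron atom carrying two methoxy groups, while C1 bears one hydrogen and a methyl group. The boron-bearing C8 joins C2, and the methyl-bearing C1 joins C7.

New in the product is a six-membered carbocycle of C1, C8, C2, C3, C6 and C7. The ester unit now spans this carbocycle between C2 and C7, which makes these two atoms the bridgeheads of a bicycle. C1, C2, C7 and C8 each now bear four single bonds.

On geometries from B3LYP-D3(BJ)/def2-SVP throughout: electronic energies in the gas phase, with barriers from the separated molecules. Between B3LYP-D3(BJ)/def2-SVP and B3LYP-D3(BJ)/def2-TZVP this step's barrier moves by +5.0 kcal/mol: from 14.1 kcal/mol to 19.1 kcal/mol. Of its class 180 steps are computed alike: for them that move has a median of +4.8 kcal/mol, and eight of ten lie between +4.0 kcal/mol and +6.1 kcal/mol: this step lies inside that span. Add the class's median to a barrier at B3LYP-D3(BJ)/def2-SVP: in eight of ten or more of these steps the sum lay within 1.3 kcal/mol of the barrier at B3LYP-D3(BJ)/def2-TZVP; on a next step of the class allow for as much. This step itself: 14.1 kcal/mol at B3LYP-D3(BJ)/def2-SVP against 19.1 kcal/mol at B3LYP-D3(BJ)/def2-TZVP, 5.0 kcal/mol apart; with the median added 18.9 kcal/mol, 0.2 kcal/mol apart: within the allowance. This step is one of the 180 steps counted.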